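Reading `C[C:8](CO)=[CH2:5].CC(C)[C:2](=[O:9])[O:7][OH:6]>>C[C@:8]1(CO)[CH2:5][O:6]1.CC(C)[C:2]([OH:9])=[O:7]` from left to right, C5-O6 and C8-O6 have to form, H6-O9 has to form, and O6-H6 and O6-O7 have to break.

The step drawn here, read from left to right, is an epoxidation of an alkene by a peracid (the Prilezhaev reaction).

C5 and C8 are the two alkene carbons of `[CH2:5]=[C:8](C)CO`, and O6 is the peroxide oxygen that carries H6 in `CC(C)[C:2](=[O:9])[O:7][OH:6]`. The product `C[C@:8]1(CO)[CH2:5][O:6]1` holds a three-membered ring. O6 bridges C5 and C8 in that ring, and C5-C8 drops to a single bond. On the acid side, H6 moves onto O9, C2-O9 drops to a single bond, and O7-C2 rises to a double bond.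

For a chemist sizing up this step, how high is the barrier? Which kind of energy is it quoted in, and where does the count begin? How far do those choices move the number?

Start from the bare energies: what follows is electronic energy at ωB97M-V/def2-TZVP on geometries from B3LYP-D3(BJ)/def2-SVP in the gas phase, with each barrier counted from the separated molecules, wherever nothing else is named. On that count the step has a barrier of 20.1 kcal/mol at ωB97M-V/def2-TZVP//B3LYP-D3(BJ)/def2-SVP in the gas phase, in electronic energy, above the separated molecules. Next comes zero-point energy, and the calculation reports a barrier of 20.1 kcal/mol at ωB97M-V/def2-TZVP//B3LYP-D3(BJ)/def2-SVP in the gas phase, in electronic energy with zero-point energy, above the separated molecules. Going over to enthalpy, the same saddle point carries a barrier of 20.0 kcal/mol at ωB97M-V/def2-TZVP//B3LYP-D3(BJ)/def2-SVP in the gas phase, in enthalpy, above the separated molecules.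

Free energy comes next, and the harmonic treatment gives a barrier of 31.5 kcal/mol at ωB97M-V/def2-TZVP//B3LYP-D3(BJ)/def2-SVP in the gas phase, in free energy (harmonic, 1 atm), above the separated molecules. With the low modes handled after Grimme, the step shows a barrier of 32.8 kcal/mol at ωB97M-V/def2-TZVP//B3LYP-D3(BJ)/def2-SVP in the gas phase, in free energy (low modes after Grimme, 1 atm), above the separated molecules.

A standard state is the fixed pressure or concentration at which each species is taken to stand when a free energy is quoted, and for dissolved molecules it is a fixed concentration. On the concentration footing, the harmonic treatment yields a barrier of 29.6 kcal/mol at ωB97M-V/def2-TZVP//B3LYP-D3(BJ)/def2-SVP in the gas phase, in free energy (harmonic, 1 M), above the separated molecules. The low-mode treatment on that footing yields a barrier of 30.9 kcal/mol at ωB97M-V/def2-TZVP//B3LYP-D3(BJ)/def2-SVP in the gas phase, in free energy (low modes after Grimme, 1 M), above the separated molecules.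

So far every count has begun at the separated molecules. The two partners can also meet ahead of the reaction, and the minimum at the reactant end of the path is the complex they form. How high is the saddle point from there? The calculation reports a barrier of 27.6 kcal/mol at ωB97M-V/def2-TZVP//B3LYP-D3(BJ)/def2-SVP in the gas phase, in electronic energy, above the complex of the two partners. The free-energy count stands at a barrier of 27.4 kcal/mol at ωB97M-V/def2-TZVP//B3LYP-D3(BJ)/def2-SVP in the gas phase, in free energy (harmonic, 1 atm), above the complex of the two partners.

The gap between the two zeros can be read on the method used for the geometries as well. Counted from the complex of the two partners the barrier in electronic energy at B3LYP-D3(BJ)/def2-SVP in the gas phase is 11.4 kcal/mol higher than counted from the separated molecules. One caution: in a basis of this size each partner borrows the other's basis functions once the two are close, which lowers the complex and the transition state by a few kcal/mol against the separated molecules (basis-set superposition).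

Where does the step lead? The geometry method finds a -59.1 kcal/mol reaction energy at B3LYP-D3(BJ)/def2-SVP in the gas phase, in electronic energy, between the minima at the two ends of the path. The path ends with a -58.5 kcal/mol reaction energy at ωB97M-V/def2-TZVP//B3LYP-D3(BJ)/def2-SVP in the gas phase, in electronic energy, between the minima at the two ends of the path.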